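The question is how high the barrier of the step `N1C(=O)N(C(=O)C1(c1ccccc1)c1ccccc1)C[N:8](C)C.C(=C)[CH2:7][Br:1]>>C1(C(c2ccccc2)(c2ccccc2)NC(N1C[N+:8](C)([CH2:7]C=C)C)=O)=O.[Br-:1]` stands and how long N8-C7 and C7-Br1 are at the transition state. The forecaster reasoned that N8 should attack C7 from the back while bromide would leave in a single displacement. It reasoned that two neutral partners would become a separated charge pair. It argued that nothing around the partners would support the developing charges, and it expected this to keep the barrier up. The forecaster judged that the neighbouring vinyl group would lower the barrier relative to a simple primary halide. Bromide was thought to be a good leaving group. The forecaster argued that the methylene link to the ring nitrogen would make N8 less nucleophilic than in a plain trialkylamine. The forecaster pictured a transition state with C7-Br1 stretched beyond its normal length and N8-C7 still longer than the finished bond. It guessed one figure for the barrier and one for each of these two lengths.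

The step is an SN2 attack on an alkyl halide by a tertiary amine. In the drawn reactants N8 bears two methyl groups and a methylene group tied to a ring nitrogen, and C7 carries the bromine next to a vinyl group. N8-C7 forms and C7-Br1 breaks, which leaves N8 with four carbon neighbours and a positive charge in the product, beside a bromide anion.

A neural network potential named OrbMol v2 provided the energies and geometries. The zero is the complex of both partners, in gas-phase electronic energy, unless said otherwise. For scale, the computation finds C7-Br1 measuring 1.97 Å at the reactant end and N8-C7 at 1.52 Å at the product end.

For this step the computed energies give a barrier of 27.0 kcal/mol. The blind forecast of 20.0 kcal/mol for the barrier was 7.0 kcal/mol too low. The barrier is that of a single starting conformer.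

Next comes the geometry of the saddle point, where the optimised structure has an angle N8-C7-Br1 of 164° at the saddle. The charges and the Wiberg bond orders are from GFN2-xTB. The two changing bonds carry a bond order of 0.35 for N8-C7 in the transition structure and a bond order of 0.44 for C7-Br1. Between the partners, the substrate has given up charge at the saddle point, and the allyl bromide has taken up charge at the transition state.

That leaves the two distances. The nitrogen side of the saddle point shows N8-C7 measuring 1.99 Å at the saddle point. The forecast of 2.10 Å for N8-C7 was 0.11 Å too long. On the bromine side, the same structure has C7-Br1 at 2.61 Å in the transition structure. The guess of 2.50 Å for C7-Br1 ended up 0.11 Å too short. The potential approximates ωB97M-V with def2-TZVPD.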